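The reaction `CCOC(=O)[C:4]1=[CH:9][C:8](=O)[C:1]1(C)C>>CCOC(=O)[C:4]([CH:9]=[C:8]=O)=[C:1](C)C` starts from a four-membered ring made of C1, C4, C9 and C8. C1 bears two methyl groups, C4 bears the ethyl ester group, C8 is the ring carbonyl carbon, and C9 carries one hydrogen. The step drawn here, read from left to right, is an electrocyclic ring opening of a cyclobutenone to a vinylketene. C8-C1 breaks, C8-C9 rises to a double bond, C4-C1 rises to a double bond, and C9-C4 drops to a single bond.

The forecaster reasoned that opening the four-membered ring would release energy. It expected the change from a ketone carbonyl to a ketene to cost about as much. It judged that the new tetrasubstituted alkene and the extended conjugation of the ester would help the open form only mildly. The forecaster concluded that the ketene penalty would leave the reaction uphill. For the climb, the two methyl groups on C1 should weaken the breaking bond. The forecaster reasoned that the ester group would delocalize the developing electron density. The barrier should then lie somewhat below that of an unsubstituted cyclobutenone.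

What follows is electronic energy at ωB97M-V/def2-TZVP on geometries from B3LYP-D3(BJ)/def2-SVP in the gas phase wherever nothing else is named, with each barrier counted from the reactant at its lowest located minimum. The calculation gives a barrier of 31.4 kcal/mol in electronic energy above the reactant at its lowest located minimum at ωB97M-V/def2-TZVP//B3LYP-D3(BJ)/def2-SVP in the gas phase. The blind forecast of 27.0 kcal/mol for the barrier in electronic energy above the reactant at its lowest located minimum at ωB97M-V/def2-TZVP//B3LYP-D3(BJ)/def2-SVP in the gas phase came out 4.4 kcal/mol too low.

Vibrations enter next, and the zero-point correction brings a barrier of 29.6 kcal/mol in electronic energy with zero-point energy above the reactant at its lowest located minimum at ωB97M-V/def2-TZVP//B3LYP-D3(BJ)/def2-SVP in the gas phase. Enthalpy comes with a barrier of 29.6 kcal/mol in enthalpy above the reactant at its lowest located minimum at ωB97M-V/def2-TZVP//B3LYP-D3(BJ)/def2-SVP in the gas phase. The step to free energy yields a barrier of 29.6 kcal/mol in free energy (harmonic, 1 atm) above the reactant at its lowest located minimum at ωB97M-V/def2-TZVP//B3LYP-D3(BJ)/def2-SVP in the gas phase. The treatment of low modes after Grimme gives each vibration an entropy between that of a harmonic oscillator and that of a free rotor, closer to the rotor the softer the vibration, and it leaves zero-point energy and enthalpy harmonic. That treatment brings a barrier of 29.6 kcal/mol in free energy (low modes after Grimme, 1 atm) above the reactant at its lowest located minimum at ωB97M-V/def2-TZVP//B3LYP-D3(BJ)/def2-SVP in the gas phase. A change of standard state with the Grimme treatment brings a barrier of 29.6 kcal/mol in free energy (low modes after Grimme, 1 M) above the reactant at its lowest located minimum at ωB97M-V/def2-TZVP//B3LYP-D3(BJ)/def2-SVP in the gas phase.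

The structures can then stay fixed while the method varies. Keeping the structures of the saddle point and of the minima on both sides as B3LYP-D3(BJ)/def2-SVP gave them, the barrier in electronic energy above the reactant at its lowest located minimum in the gas phase is 27.4 kcal/mol at B3LYP-D3(BJ)/def2-SVP, 26.5 kcal/mol at B3LYP-D3(BJ)/def2-TZVP, 30.0 kcal/mol at PBE0-D3(BJ)/def2-SVP, 31.9 kcal/mol at ωB97X-D/def2-TZVP and 31.4 kcal/mol at ωB97M-V/def2-TZVP.

Going from the gas phase to the SMD (solvation model based on density) continuum model of acetonitrile at B3LYP-D3(BJ)/def2-SVP, in electronic energy, raises the barrier, counted from the reactant at its lowest located minimum, by 1.4 kcal/mol. Going from the gas phase to the SMD (solvation model based on density) continuum model of toluene at B3LYP-D3(BJ)/def2-SVP, in electronic energy, moves the barrier, counted from the reactant at its lowest located minimum, by 0.9 kcal/mol, which counts as about the same.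

The open form remains to be placed. The path ends with a -0.5 kcal/mol reaction energy in electronic energy between the minima at the two ends of the path at ωB97M-V/def2-TZVP//B3LYP-D3(BJ)/def2-SVP in the gas phase. The step also shows a -2.1 kcal/mol reaction energy in electronic energy between the separate, relaxed molecules of the two sides at ωB97M-V/def2-TZVP//B3LYP-D3(BJ)/def2-SVP in the gas phase. The blind forecast of 2.0 kcal/mol for the reaction energy in electronic energy between the separate, relaxed molecules of the two sides at ωB97M-V/def2-TZVP//B3LYP-D3(BJ)/def2-SVP in the gas phase came out 4.1 kcal/mol too high.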